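`COC(=O)[C:4]1=[C:2](C(=O)OC)[CH2:1][C:8](=O)[O:3][CH2:5]1`

The bonds to be broken are C1-C8 and C5-O3, and no bond has to be made between atoms that start out unconnected: `COC(=O)[C:4]1=[C:2](C(=O)OC)[CH2:1][C:8](=O)[O:3][CH2:5]1>>COC(=O)[C:4]([C:2](C(=O)OC)=[CH2:1])=[CH2:5].O=[C:8]=[O:3]`. The reactant, `COC(=O)C1=C(C(=O)OC)CC(=O)OC1`, is a single ring of six atoms, and the products are the diene `C=C(C(=C)C(=O)OC)C(=O)OC` and carbon dioxide, `O=C=O`. As drawn, from left to right, this step is a retro-hetero-Diels-Alder loss of carbon dioxide from a 3,6-dihydro-2-pyranone to a diene.

Going round the ring of the reactant, the atoms run C4, C2, C1, C8, O3, C5 and back to C4. C2 and C4 are the two carbons of the ring double bond. C1 and C5 are methylene carbons, each with two hydrogens: C1 stands between C2 and C8, and C5 stands between C4 and O3. C8 is the carbonyl carbon of a cyclic ester; it carries a carbonyl oxygen outside the ring and is joined by a single bond to the ring oxygen O3. O3 has only its two ring neighbours, C8 and C5. C2 and C4 each carry a methyl ester group, attached through the carbonyl carbon of that group, so the ring double bond has one such group at either end. Each ester group stands next to a methylene carbon: the one on C2 next to C1, the one on C4 next to C5. Apart from the carbonyl oxygen on C8, these two groups are the only substituents on the ring.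

As C1-C8 breaks, C8 parts from the carbon skeleton, taking O3 and its carbonyl oxygen with it. As C5-O3 breaks, the link from O3 to the ring carbon C5 is lost. O3-C8 rises to a double bond, and C8 ends as the central carbon of carbon dioxide, bearing two oxygens. C1-C2 rises to a double bond, C4-C5 rises to a double bond, and C2-C4 drops to a single bond. The four carbons C1, C2, C4 and C5 remain as an open chain with C1 and C5 as its methylene ends, while the inner carbons C2 and C4 each still carry their ester group. None of the bonds inside the ester groups changes as drawn, and neither product contains a ring. All these changes belong to the same step.

Energies are electronic, at B3LYP-D3(BJ)/def2-SVP in the gas phase, counted from the minimum at the reactant end of the path; how far a bond has come means the share made of its change in Wiberg bond order between the path's two ends. This step's barrier is 40.8 kcal/mol and its reaction energy -4.4 kcal/mol. The saddle point in numbers: C1-C8 1.84 Å (bond order 0.54) and C5-O3 2.13 Å (bond order 0.30). There the two breaking bonds have come 56% of their way on the mean; in its class, 409 steps computed alike, the median is 53% and eight of ten lie between 50% and 56%: this step lies at the upper edge of that span, within a point of its end. Halved at the median of their reaction energies, -0.4 kcal/mol, these steps show a median of 53% at the saddle points of the half with the lower reaction energies and of 54% in the other half: within a point of each other: in this class the two halves do not part; this step is of the half with the lower reaction energies. Three classes, computed alike and ordered by their median reaction energies, each with that median and, behind it, the median of how far the bonds have come at its saddle points: 45 steps of the kind an addition of a singlet carbene to an alkyne (a cyclopropene forms): -66.8 kcal/mol, 26%; 45 steps of the kind a 1,3-dipolar cycloaddition of an azimine to an alkene: -26.9 kcal/mol, 39%; this step's own class, 409 steps: -0.4 kcal/mol, 53%. Of every 100 steps of this step's class 0 have the bond in C1-C8's place further along at the saddle point, 100 the one in C5-O3's place, and in 0 the two are level or no call can be made; in this step C5-O3 is the further along. In this step's class the bonds have come within 3 points of the class's median in eight of ten or more of the steps: so much to allow for on a next step of the class.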